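The forecaster's first thought on seeing the step `C=C/[C:7](c1cccc(C#N)c1)=[CH:2]\[CH:1]=[CH:4]/[CH3:9]>>C=C[C@@H:7](c1cccc(C#N)c1)/[CH:2]=[CH:1]\[CH:4]=[CH2:9]` went to the carbon C7. On the left, C7 is an alkene carbon joined by a double bond to C2, and it bears a vinyl group and a benzene ring with a cyano group. The chain runs on from C2 through C1 and C4 to the methyl carbon C9, with a double bond between C1 and C4, and C9 carries H9. On the right, the former H9 stands on C7, which now has four single bonds, and the chain ends in a methylene group at C9. The vinyl group and the ring appear unchanged on both sides. The H9-C9 bond breaks and the new H9-C7 bond forms. C9-C4 and C1-C2 rise to double bonds, while C4-C1 and C2-C7 drop to single bonds.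

The step drawn here, read from left to right, is a [1,5]-sigmatropic hydrogen shift.

The forecaster reasoned that C7 joined the vinyl group, the chain and the ring in one conjugated system. It thought that this conjugation would be broken once C7 carried H9. The forecaster concluded that the step should cost energy because conjugation was lost. The cyano group was thought to be too remote to do much to the barrier. The loss of conjugation should already begin on the way to the saddle point. The two groups on C7 should also make the cyclic geometry harder to reach. Both costs were expected to add to the barrier. For the geometry, the forecaster pictured H9 roughly midway between C9 and C7. It reasoned that a step costing energy should make the forming bond to C7 slightly shorter than the breaking bond to C9. The forecaster concluded that the transition state should be central.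

The energy of the climb is the next question. What follows is electronic energy at ωB97M-V/def2-TZVP on geometries from B3LYP-D3(BJ)/def2-SVP in the gas phase wherever nothing else is named, with each barrier counted from the reactant at its lowest located minimum. The surrounding medium can be tried on the barrier. Going from the gas phase to the SMD (solvation model based on density) continuum model of toluene at B3LYP-D3(BJ)/def2-SVP, in electronic energy, moves the barrier, counted from the reactant at its lowest located minimum, by 0.6 kcal/mol, which counts as about the same. Going from the gas phase to the SMD (solvation model based on density) continuum model of acetonitrile at B3LYP-D3(BJ)/def2-SVP, in electronic energy, moves the barrier, counted from the reactant at its lowest located minimum, by 0.8 kcal/mol, which counts as about the same. Next comes the choice of functional and basis set. With the saddle point and the minima on both sides kept as optimised at B3LYP-D3(BJ)/def2-SVP, the barrier in electronic energy above the reactant at its lowest located minimum in the gas phase comes to 40.8 kcal/mol at B3LYP-D3(BJ)/def2-SVP, 42.4 kcal/mol at B3LYP-D3(BJ)/6-31G(d), 42.9 kcal/mol at M06-2X/6-31G(d), 41.5 kcal/mol at ωB97X-D/def2-SVP and 42.3 kcal/mol at ωB97M-V/def2-TZVP. The blind forecast of 36.0 kcal/mol for the barrier in electronic energy above the reactant at its lowest located minimum at ωB97M-V/def2-TZVP//B3LYP-D3(BJ)/def2-SVP in the gas phase lies 6.3 kcal/mol under the calculated value. The balance of the whole step comes to a reaction energy of 7.1 kcal/mol in electronic energy between the separate, relaxed molecules of the two sides at ωB97M-V/def2-TZVP//B3LYP-D3(BJ)/def2-SVP in the gas phase.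

The motion across the top of the climb can now be examined. The saddle point has a single imaginary frequency of 1544i cm-1. H9-C7 makes up 52% of the stretching of the two forming and breaking bonds in the imaginary mode, and H9-C9 makes up 48% of the stretching of the two forming and breaking bonds in the imaginary mode. The path runs in one stage, and along the path H9-C9 and H9-C7 change together.

The geometry begins from the ends of the path. The bond that breaks has an H9-C9 distance of 1.10 Å at the reactant end of the path, and the bond that forms arrives at an H9-C7 distance of 1.10 Å at the product end of the path. The optimised saddle point places the incoming carbon at an H9-C7 distance of 1.45 Å at the transition state. The forecast of 1.40 Å for H9-C7 is 0.05 Å shorter than the calculated value and counts as a hit. On the departing side the structure has an H9-C9 distance of 1.44 Å. The forecast of 1.46 Å for H9-C9 is 0.02 Å longer than the calculated value and counts as a hit.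

Charges and bond orders remain to be read. The charges are IAO charges and the bond orders are of Wiberg's kind, in the IAO basis, at B3LYP-D3(BJ)/def2-SVP. For the three atoms of the transfer, the calculation starts from H9 with a charge of 0.14 e at the reactant end of the path, C9 with a charge of -0.39 e and C7 with a charge of -0.01 e. The saddle point has H9 with a charge of 0.14 e at the transition state, C9 with a charge of -0.34 e and C7 with a charge of -0.08 e. The two bonds to the migrating atom carry a bond order of 0.44 for H9-C7 and a bond order of 0.45 for H9-C9. The carbon chain has a bond order of 1.44 for C9-C4 and a bond order of 1.55 for C1-C2. Its other two bonds have a bond order of 1.37 for C4-C1 and a bond order of 1.23 for C2-C7. H9-C7 stands at 48% of its change in bond order, and H9-C9 stands at 53% of its change in bond order. On average the two forming and breaking bonds stand at 51% of their change in bond order, with a synchronicity of 0.95 at the transition state. The blind forecast that the transition state would be central holds: the transition state is central.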